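How far apart do two kinds of calculation put the barrier of a ring closure like this one, and what do I allow for on a next step of the same class?

Start with the drawing, `N/[CH:5]=[N:7]\[C:1](N)=[CH:2]\O>>N[CH:5]1[N:7]=[C:1](N)[CH:2]1O`: C5 carries an amino group and a hydrogen, C1 carries an amino group, and C2 carries a hydroxyl group and a hydrogen. The class of this step gathers steps that start from one molecule, drawn from a public data set and recomputed alike, in each of which, as here, a carbon-carbon bond forms, a carbon-nitrogen single bond becomes a double bond, a carbon-carbon double bond becomes a single bond and a carbon-nitrogen double bond becomes a single bond. The sorting looks at the changing bonds and at which of them share an atom, at nothing beyond in the molecule; the members hold up to 10 non-hydrogen atoms.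

Now read the reactant along its backbone. It is an open chain that runs C5, N7, C1, C2. C5 and N7 share a double bond, N7 and C1 share a single bond, and C1 and C2 share a double bond. The two ends of this stretch, C5 and C2, have no bond between them. In the step, the C2-C5 bond forms between those ends. C1-C2 drops to a single bond, C5-N7 drops to a single bond, and C1-N7 rises to a double bond. At the saddle point the reacting atoms form a ring of four atoms. The product is a four-membered ring of three carbons and one nitrogen, with its one double bond between C1 and N7, and C2 and C5 each now have four single bonds.

Counted from the minimum at the reactant end of the path: electronic energies, gas phase, geometries from B3LYP-D3(BJ)/def2-SVP throughout. Between M06-2X/def2-TZVP and ωB97M-V/def2-TZVP this step's barrier moves by -2.2 kcal/mol: from 43.4 kcal/mol to 41.2 kcal/mol. Over 289 steps of the class, computed alike, that change has a median of -2.1 kcal/mol; its middle eight tenths run from -2.8 kcal/mol to -1.5 kcal/mol: this step lies inside that span. A next step of this class computed alike: its barrier at M06-2X/def2-TZVP plus the class's median, give or take 0.7 kcal/mol, is what to expect at ωB97M-V/def2-TZVP: it held in eight of ten or more of these steps. If nothing is added, this step's barrier at M06-2X/def2-TZVP is 2.2 kcal/mol off the one at ωB97M-V/def2-TZVP; once the median is added the distance is 0.1 kcal/mol (the sum: 41.3 kcal/mol): within the allowance. This step is itself among the 289 steps counted.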